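Look at the reactant before anything else, `O[C:6]([CH:1]=[C:7]=[O:4])=[CH2:5]`. You have a ketene unit, C1 joined to C7 and C7 to O4, both links drawn as double bonds. Next to C1 sits C6, which carries a hydroxyl group and a terminal methylene carbon, C5. The product is `O[C:6]1=[CH:1][C-:7]=[O+:4][CH2:5]1`. What has to happen to get there? A bond is drawn between C5 and O4 that the reactant lacks, and no bond of the reactant disappears. C5-O4 forms and closes a ring. The ring in the product has five members: O4, C5, C6, C1 and C7. C6-C5 drops to a single bond, C6-C1 rises to a double bond, and C1-C7 drops to a single bond. As drawn, C7 ends with a formal negative charge and O4 with a formal positive one, while the hydroxyl group stays on C6.

What would you expect from these drawings alone? A forecaster who saw only the structures reasoned that the ketene should be a low-energy species and that the cyclic product should be a high-energy one. The forecaster argued that the reaction energy would therefore take up the greater part of the climb, and that the barrier would be large. It reasoned further that the transition state would then sit close to the product, with the ring almost made. The forecaster thought the hydroxyl group on C6 would help only slightly. It expected no hidden intermediate, and the ring closure and the change at the ketene should run as one continuous motion over a single saddle.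

Now follow the path itself. Two conventions are needed for that. On the energies, barriers are counted from the minimum at the reactant end of the path; unless something else is named they are given in electronic energy, in the gas phase, at B3LYP-D3(BJ)/def2-SVP. On the electronic descriptors, the charges are IAO charges and the bond orders are of Wiberg's kind, in the IAO basis.

Where do C5 and O4 stand in the opening part of the stretch? 26% into the stretch of the path in which the bonds change, the electronic energy at B3LYP-D3(BJ)/def2-SVP in the gas phase stands at 46.0 kcal/mol above the minimum at the reactant end of the path; C5-O4 is 2.23 Å long (bond order 0.22).

Where is the top? According to the calculation, the transition state lies at 54% of the stretch of the path in which the bonds change. The climb to that saddle point is a barrier in electronic energy above the minimum at the reactant end of the path at B3LYP-D3(BJ)/def2-SVP in the gas phase that comes to 52.5 kcal/mol. A single-point energy on the same geometries yields a barrier in electronic energy above the minimum at the reactant end of the path at ωB97M-V/def2-TZVP//B3LYP-D3(BJ)/def2-SVP in the gas phase that comes to 59.1 kcal/mol.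

Keep your eye on the same pair of atoms beyond the saddle, and on the energy that remains at the end of the stretch. 99% into the stretch of the path in which the bonds change, the electronic energy at B3LYP-D3(BJ)/def2-SVP in the gas phase stands at 39.2 kcal/mol above the minimum at the reactant end of the path; C5-O4 is 1.53 Å long (bond order 0.88).

Now the forecast can be checked. On the height of the climb, the blind forecast of 45.0 kcal/mol for the barrier in electronic energy above the minimum at the reactant end of the path at B3LYP-D3(BJ)/def2-SVP in the gas phase lies 7.5 kcal/mol under the calculated value. The blind forecast that the transition state would be late does not hold: judged by how far the bond changes have come, the transition state is central. As for the profile of the path, the forecast that the path would run in one stage holds: the path has a single stage.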